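A: Here is the step: `C[O:7][C:2][CH2:8]c1ccoc1>>C[O:7]/[CH:2]=[CH:8]/c1ccoc1`. H8-C2 has to form and H8-C8 has to break, and C8-C2 rises to a double bond.

B: What sits on the two carbons?

A: On the left C2 holds no hydrogen at all: its neighbours are O7 and C8, and O7 carries a methyl group. C8 carries H8, a second hydrogen and a furan ring.

A: The step drawn here, read from left to right, is a 1,2-shift of hydrogen in a singlet carbene.

B: So one atom has to travel between two neighbouring carbons. Where does H8 stand at the saddle point, between C2 and C8?

A: The two ends of the path have H8-C8 at 1.11 Å at the reactant end of the path and H8-C2 at 1.09 Å at the product end of the path. In the optimised saddle point, H8-C2 at the transition state, 1.32 Å, and H8-C8, 1.33 Å, are about the same.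

B: How much bonding does H8 keep to each carbon there?

A: The charges are IAO charges and the bond orders are of Wiberg's kind, in the IAO basis, at B3LYP-D3(BJ)/def2-SVP. The saddle point has an H8-C2 bond order of 0.45 at the transition state and an H8-C8 bond order of 0.45.

B: How far has each bond come along its change?

A: H8-C2 has covered 46% of the way to its product bond order, and H8-C8 has covered 50% of the way to its product bond order. On average the two forming and breaking bonds stand at 48% of their change in bond order, and this is a central transition state.

B: C2 also stands next to O7. Does O7-C2 take part, and where has C8-C2 got to?

A: The calculation has a C8-C2 bond order of 1.38 at the transition state and an O7-C2 bond order of 1.20.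

B: Which way does charge run as H8 moves across?

A: The migrating atom carries a charge of 0.15 e on H8 at the reactant end of the path and a charge of 0.23 e on H8 at the transition state. The carbon giving it up has a charge of -0.28 e on C8 at the reactant end of the path and a charge of -0.18 e on C8 at the transition state. The carbon taking it up has a charge of 0.00 e on C2 at the reactant end of the path and a charge of -0.12 e on C2 at the transition state.

B: Is there a stop on the way, an intermediate between the two ends?

A: The path runs in one stage.

B: How high is the climb?

A: Unless something else is named, barriers are counted from the reactant at its lowest located minimum and given in electronic energy, in the gas phase, at B3LYP-D3(BJ)/def2-TZVP//B3LYP-D3(BJ)/def2-SVP. Here the calculation gives a barrier of 19.0 kcal/mol at B3LYP-D3(BJ)/def2-TZVP//B3LYP-D3(BJ)/def2-SVP in the gas phase, in electronic energy, above the reactant at its lowest located minimum.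

B: And where does the step end?

A: It ends with a -53.8 kcal/mol reaction energy at B3LYP-D3(BJ)/def2-TZVP//B3LYP-D3(BJ)/def2-SVP in the gas phase, in electronic energy, between the reactant and the product, each at its lowest located minimum.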